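`N#C/[CH:4]=[CH:9]/[CH:5]=[CH2:3].CC(C)[CH:8]=[O:6]`

One position varies here, the group on C4, and five groups are tried there: cyano (`[CH2:3]=[CH:5]/[CH:9]=[CH:4]/C#N`), fluoro (`[CH2:3]=[CH:5]/[CH:9]=[CH:4]/F`), hydrogen (`[CH2:3]=[CH:5][CH:9]=[CH2:4]`), bromo (`[CH2:3]=[CH:5]/[CH:9]=[CH:4]/Br`) and chloro (`[CH2:3]=[CH:5]/[CH:9]=[CH:4]/Cl`). Each of these dienes is drawn with double bonds between C3 and C5 and between C9 and C4, and the partner every time is the same aldehyde, `CC(C)C=O`.

What has to happen in all five? The cyano case, drawn with its labels, serves for the rest: `N#C/[CH:4]=[CH:9]/[CH:5]=[CH2:3].CC(C)[CH:8]=[O:6]>>CC(C)[C@H:8]1[CH2:3][CH:5]=[CH:9][C@@H:4](C#N)[O:6]1`. Two bonds form, C3-C8 and C4-O6. C8-O6 drops to a single bond, as do C3-C5 and C9-C4, and C5-C9 rises to a double bond. At the transition state the reacting atoms form a ring of six atoms: C3, C5, C9, C4, O6 and C8.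

Where does the varied group stand relative to all this? It sits on C4, itself a reacting atom, the carbon that takes up the oxygen, and it stays there in the product, as in `CC(C)[C@H:8]1[CH2:3][CH:5]=[CH:9][C@@H:4](C#N)[O:6]1`. C8, on the other side of the ring oxygen, bears the same three-carbon branch in every member.

How do the five sort as drawn? The fluoro, bromo and chloro members each carry one halogen atom on C4. The cyano member carries a carbon there, triple-bonded to nitrogen. In the hydrogen member C4 is a plain methylene end. The ring size and the atoms that join are common to all five; what differs is the atom or group on C4.

How high is the barrier, and how much does it depend on that group? The drawings leave this open. A convention comes next: unless something else is named, an energy here is an electronic energy at ωB97M-V/def2-TZVP on geometries from B3LYP-D3(BJ)/def2-SVP in the gas phase, and a barrier is counted from the separated molecules. In the calculation, the lowest barrier in electronic energy above the separated molecules at ωB97M-V/def2-TZVP//B3LYP-D3(BJ)/def2-SVP in the gas phase in the series is 22.9 kcal/mol, for the fluoro member. Against that, the highest barrier in electronic energy above the separated molecules at ωB97M-V/def2-TZVP//B3LYP-D3(BJ)/def2-SVP in the gas phase in the series is 28.7 kcal/mol, for the cyano member. The two values span a range of 5.8 kcal/mol between the lowest and the highest value of the barrier in electronic energy above the separated molecules at ωB97M-V/def2-TZVP//B3LYP-D3(BJ)/def2-SVP in the gas phase in the series.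

Where do the remaining three stand? The diene with hydrogen on C4 has a barrier for the hydrogen member of 26.6 kcal/mol in electronic energy above the separated molecules at ωB97M-V/def2-TZVP//B3LYP-D3(BJ)/def2-SVP in the gas phase. Two halogen members remain to be placed: the barrier in electronic energy above the separated molecules at ωB97M-V/def2-TZVP//B3LYP-D3(BJ)/def2-SVP in the gas phase for the bromo member, 25.8 kcal/mol, and that for the chloro member, 25.4 kcal/mol, are about the same.

A barrier is one number, and a sceptic asks what the bonds are doing at that point. A scale is needed for that: the bond orders are of Wiberg's kind, in the IAO basis, at B3LYP-D3(BJ)/def2-SVP.

How far have the two new bonds come on average? The two forming bonds have made 39% of their change in bond order on average at the transition state of the fluoro member, and the transition state of the fluoro member is early. Now the cyano case: the two forming bonds have made 43% of their change in bond order on average at the transition state of the cyano member, and the transition state of the cyano member is central. For the diene with hydrogen on C4, the two forming bonds have made 42% of their change in bond order on average at the transition state of the hydrogen member, and the transition state of the hydrogen member is central.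

Which of the two new bonds has come further in the chloro and bromo members? The answer needs each bond on its own. C3-C8 stands at 50% of its change in bond order at the transition state of the chloro member, and C4-O6 stands at 31% of its change in bond order. The comparison for this member is plain: C3-C8 is further along than C4-O6 at the transition state of the chloro member. Turning to the bromo member, C3-C8 stands at 50% of its change in bond order at the transition state of the bromo member, and C4-O6 stands at 30% of its change in bond order. Here too the two bonds can be set against each other: at the transition state of the bromo member, C4-O6 is less advanced than C3-C8.

How evenly do the bonds change across the five? The diene with hydrogen on C4 comes with a synchronicity of 0.90 at the transition state of the hydrogen member. The halogen members show a synchronicity of 0.82 at the transition state of the fluoro member, a synchronicity of 0.77 at the transition state of the chloro member and a synchronicity of 0.76 at the transition state of the bromo member. For the cyano group on C4 the calculation has a synchronicity of 0.81 at the transition state of the cyano member.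

One further quantity needs asking about: the energy of the step as a whole, from the molecules on one side to those on the other. In rising order of the reaction energy in electronic energy between the separate, relaxed molecules of the two sides at ωB97M-V/def2-TZVP//B3LYP-D3(BJ)/def2-SVP in the gas phase: the fluoro member, -33.9 kcal/mol; the bromo member, -29.3 kcal/mol, and the chloro member, -28.7 kcal/mol, about the same; the hydrogen member, -26.7 kcal/mol; the cyano member, -21.8 kcal/mol. Does the reaction energy go along with the barrier here? Among the five members, in every pair that differs in both, the lower barrier in electronic energy above the separated molecules at ωB97M-V/def2-TZVP//B3LYP-D3(BJ)/def2-SVP in the gas phase goes with the lower reaction energy between the separate, relaxed molecules of the two sides.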